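Question: how does the step `Cl[C:9]#[N+:4][O-:8].C[C:7](C(F)F)=[O:6]>>C[C@@:7]1(C(F)F)[O:8][N:4]=[C:9](Cl)[O:6]1` run, bond by bond, where partner A is `[O-:8][N+:4]#[C:9]Cl`, which bears N4, O8 and C9, and partner B is `C[C:7](=[O:6])C(F)F`, which bears O6 and C7, and where does it end?

Filled orbitals come first: the calculation places the HOMO of partner A at -7.2 eV at B3LYP-D3(BJ)/def2-SVP and the HOMO of partner B at -7.5 eV at B3LYP-D3(BJ)/def2-SVP. The empty orbitals are the LUMO of partner A at -0.4 eV at B3LYP-D3(BJ)/def2-SVP and the LUMO of partner B at -1.4 eV at B3LYP-D3(BJ)/def2-SVP. Which pairing of a filled orbital with an empty one has the narrower gap? The gap from the HOMO of partner A to the LUMO of partner B at B3LYP-D3(BJ)/def2-SVP, 5.8 eV, is smaller than the gap from the HOMO of partner B to the LUMO of partner A at B3LYP-D3(BJ)/def2-SVP, 7.1 eV.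

The step drawn here, read from left to right, is a 1,3-dipolar cycloaddition of a nitrile oxide to a carbonyl group.

Now the drawn structures. In partner A, a chlorine sits on C9, C9 is triple-bonded to N4, and N4 bears a formal positive charge and is bonded to O8, which bears a formal negative charge. In partner B, C7 is double-bonded to O6 and carries a methyl group and a difluoromethyl group. Two bonds form, C9-O6 and O8-C7, so the two ends of partner A close onto the carbonyl group. C9-N4 goes from triple to double in the drawing, and O6-C7 drops to a single bond. The product ring holds five atoms: C7, O8, N4, C9 and O6. C9 keeps its chlorine, and C7 keeps both of its groups.

Open at this stage: how long are the new bonds at the transition state, how far has each come, which partner gives electrons, and what does bending each partner cost?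

The optimised saddle point has C9-O6 at 2.01 Å and O8-C7 at 2.14 Å at the transition state. For comparison, the finished ring has C9-O6 at 1.35 Å at the product end of the path and O8-C7 at 1.43 Å. How far has each bond come in terms of bonding? The charges are IAO charges and the bond orders are of Wiberg's kind, in the IAO basis, at B3LYP-D3(BJ)/def2-SVP. C9-O6 has made 25% of its change in bond order at the transition state, and O8-C7 has made 28% of its change in bond order. At the transition state, O8-C7 and C9-O6 are about equally far along. Where between the two ends of the path does this structure lie? On average the two forming bonds stand at 26% of their change in bond order at the transition state, and the transition state is early. Among the bonds present in the partners, the structure carries C9-N4 with a bond order of 2.10 at the transition state, O6-C7 with a bond order of 1.57 and O8-N4 with a bond order of 1.32. Is there an intermediate along the way? The path runs in one stage.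

Which partner gives electrons? Partner A has given up 0.07 e of charge at the transition state, and partner B has taken up 0.07 e of charge at the transition state. At the atom of partner A that receives O6, the calculation has a charge of -0.07 e on C9 at the reactant end of the path and then a charge of 0.06 e on C9 at the transition state.

The remaining questions concern energies. For these, what follows is enthalpy at M06-2X/def2-TZVP on geometries from B3LYP-D3(BJ)/def2-SVP in the gas phase, with each barrier counted from the complex of the two partners, wherever nothing else is named. Does the cost of bending fall evenly on the two partners? The electronic distortion energy of partner A at B3LYP-D3(BJ)/def2-SVP in the gas phase, 19.4 kcal/mol, is larger than that of partner B, 5.4 kcal/mol. What do the two bent partners gain from each other? The calculation gives an electronic interaction energy of -19.1 kcal/mol between the two distorted partners at the transition state at B3LYP-D3(BJ)/def2-SVP in the gas phase. The 19.4 kcal/mol of electronic energy to distort partner A, the 5.4 kcal/mol of electronic energy to distort partner B and the electronic interaction energy of -19.1 kcal/mol between them add up to the barrier of 5.7 kcal/mol in electronic energy above the separated molecules at B3LYP-D3(BJ)/def2-SVP in the gas phase.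

How high is the step, then, from the complex of the two partners? The calculated climb is a barrier that comes to 16.3 kcal/mol in enthalpy above the complex of the two partners at M06-2X/def2-TZVP//B3LYP-D3(BJ)/def2-SVP in the gas phase. And where does the step end? The path closes with a -40.0 kcal/mol reaction energy in enthalpy between the minima at the two ends of the path at M06-2X/def2-TZVP//B3LYP-D3(BJ)/def2-SVP in the gas phase.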